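`C[Si:3](C)(C)[C:2](c1cc(F)cc(F)c1)=[O:9]`

At the reactant end of the path, the silicon atom Si3 carries three methyl groups and a single bond to the carbonyl carbon C2. C2 has a double bond to O9 and a single bond to an aromatic ring that bears two fluorine atoms, each meta to C2. Si3 and O9 share no bond at this end; they are linked only through C2. The step as drawn is `C[Si:3](C)(C)[C:2](c1cc(F)cc(F)c1)=[O:9]>>C[Si:3](C)(C)[O:9][C:2]c1cc(F)cc(F)c1`. The step drawn here, read from left to right, is a 1,2-shift of silicon from carbon to oxygen in an acylsilane.

Reading the two sides against each other gives the changes. Si3-O9 forms and Si3-C2 breaks, and C2-O9 drops to a single bond. The methyl groups stay on Si3, and the ring stays on C2. On the right-hand side O9 stands between Si3 and C2, and C2 has two bonds, one to O9 and one to the ring. The carbon that held four bonds on the left thus holds two on the right. The silicon atom changes its partner, from a carbon to an oxygen. What is open is what this exchange of partners costs in energy and how the two distances at Si3 develop on the way.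

For what comes next, energies are given in electronic energy at B3LYP-D3(BJ)/def2-SVP in the gas phase, unless something else is named, and a barrier is counted from the minimum at the reactant end of the path, and the bond orders are of Wiberg's kind, in the IAO basis. The path runs in one stage. Following Si3 from C2 towards O9, the path passes a saddle point. Where does the transition state lie? The transition state comes at 32% of the stretch of the path in which the bonds change. How high does it stand over the reactant end? The calculation gives a 36.0 kcal/mol barrier in electronic energy above the minimum at the reactant end of the path at B3LYP-D3(BJ)/def2-SVP in the gas phase. Beside it stands a 29.3 kcal/mol barrier in electronic energy above the minimum at the reactant end of the path at ωB97M-V/def2-TZVP//B3LYP-D3(BJ)/def2-SVP in the gas phase. How much of the change in bond order has been made at that point? The two forming and breaking bonds have made 51% of their change in bond order at the transition state, on average: by that measure (under 40% early, over 60% late) it is central; where it lies on the way, in per cent of the stretch, is another measure.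

The bonds to read next are Si3-O9 and Si3-C2, and in the calculation at 50% of the stretch of the path in which the bonds change the electronic energy at B3LYP-D3(BJ)/def2-SVP in the gas phase is 35.0 kcal/mol above the minimum at the reactant end of the path, with Si3-O9 at 1.81 Å (bond order 0.51), Si3-C2 at 2.18 Å (0.29). Si3 remains the atom to look at, with its bonds to O9 and C2: at 98% of that stretch the energy is 30.3 kcal/mol, with Si3-O9 at 1.77 Å (bond order 0.62), Si3-C2 at 2.47 Å (0.08). At 98% of that stretch the path is not yet at its end: the energy there lies 2.0 kcal/mol above the minimum at the product end of the path. The whole step comes to a 28.3 kcal/mol reaction energy in electronic energy between the minima at the two ends of the path at B3LYP-D3(BJ)/def2-SVP in the gas phase.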